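Which bonds have to be made and broken in `[CH3:3][OH:5].N#CC[N:6]=[CH2:4]>>[CH2:3]=[O:5].N#CC[NH:6][CH3:4]`?

The step drawn here, read from left to right, is an uncatalysed transfer of two hydrogens from an alcohol to an imine.

Two bonds form, H3-C4 and H5-N6, and two break, H3-C3 and O5-H5. Each of the two hydrogens leaves one molecule and ends on the other: H3 passes from carbon to carbon, H5 from oxygen to nitrogen.

Which molecule gives up these hydrogens? The alcohol is methanol, `[CH3:3][OH:5]`. Its carbon, C3, carries three hydrogens, H3 among them, and its oxygen, O5, carries H5. The two departing hydrogens therefore sit on neighbouring atoms, joined by the single bond C3-O5.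

Which molecule takes them up? The imine `[CH2:4]=[N:6]CC#N` has a double bond between C4 and N6. C4 is a methylene end: it carries two hydrogens and no other group. N6 carries a cyanomethyl group, a methylene carbon that bears the cyano group, and the atoms of that group take part in none of the bonds that change.

What happens between the heavy atoms? C3-O5 rises to a double bond, and C4-N6 drops to a single bond. No bond forms or breaks between a heavy atom of one molecule and a heavy atom of the other, and no ring is drawn in any of the four species, all of them neutral as drawn.

What is new in the products? In formaldehyde, `[CH2:3]=[O:5]`, C3 bears two hydrogens and no other group. In the secondary amine `[CH3:4][NH:6]CC#N`, C4 is a methyl carbon and N6 bears the former H5 beside the cyanomethyl group.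

Electronic energies in the gas phase, barriers from the separated molecules; both levels on geometries from B3LYP-D3(BJ)/def2-SVP. +6.1 kcal/mol: by so much this step's barrier moves from B3LYP-D3(BJ)/def2-SVP, 19.1 kcal/mol, to B3LYP-D3(BJ)/def2-TZVP, 25.2 kcal/mol. Over 92 steps of the class, computed alike, that change has a median of +5.8 kcal/mol; its middle eight tenths run from +5.0 kcal/mol to +6.7 kcal/mol: this step lies inside that span. What to allow for on a next step of this class computed alike: 0.9 kcal/mol around the barrier at B3LYP-D3(BJ)/def2-SVP with the class's median added, as in eight of ten or more of these steps. This step's own sum, 24.9 kcal/mol, misses its barrier at B3LYP-D3(BJ)/def2-TZVP by 0.3 kcal/mol: within the allowance; taken as it is, the barrier at B3LYP-D3(BJ)/def2-SVP misses that at B3LYP-D3(BJ)/def2-TZVP by 6.1 kcal/mol; this step is one of the 92 steps counted.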